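How high is the barrier of the step `CC(C)[C@:6](C1CC1)([C:9](=[O:3])[O-:7])[N+:8](=[O:4])[O-:1]>>CC(C)/[C:6](C1CC1)=[N+:8](\[O-:4])[O-:1].[C:9](=[O:3])=[O:7]`, and what does its transition state look like? The forecaster could see the structures, the bonds that change, the level and the medium, but it could see no number of the calculation.

The step drawn here, read from left to right, is a loss of carbon dioxide from a nitroacetate anion. C6 carries an isopropyl group, a cyclopropyl ring, the nitro group through N8 and the carboxylate carbon C9. C9-C6 is the one bond drawn as breaking. On the product side C6 is joined to N8 by a double bond, and C9 stands alone with O3 and O7 as carbon dioxide. N8-O4 drops to a single bond, and O7-C9 rises to a double bond.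

The forecaster reasoned that the electron pair left on C6 would be pushed into the nitro group as the bond lengthened. It argued that the nitro group would spread the developing negative charge over two oxygens, and it expected a barrier that would not be high. The forecaster assumed that the continuum would stabilize the localized carboxylate of the reactant more than the delocalized transition state, and it expected this to raise the barrier. The forecaster pictured a transition state with the breaking carbon-carbon bond stretched past its normal length and a carbon dioxide fragment that would not yet be linear. It reasoned that charge transfer to the nitro group would be partly developed and that the carboxyl fragment would be partly linearized. The forecaster concluded that the transition state would be central.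

The energies come next. The level is ωB97M-V/def2-TZVP//B3LYP-D3(BJ)/ma-def2-SVP (with p functions on hydrogen) in a conductor-like polarizable continuum model of water, the energies are given in enthalpy and a barrier is counted from the minimum at the reactant end of the path, unless something else is named; the geometries were optimised in that medium too. For the loss of carbon dioxide the calculation gives a 5.2 kcal/mol reaction energy at ωB97M-V/def2-TZVP//B3LYP-D3(BJ)/ma-def2-SVP (with p functions on hydrogen) in a conductor-like polarizable continuum model of water, in enthalpy, between the minima at the two ends of the path. The climb to the transition state comes out as a 15.8 kcal/mol barrier at ωB97M-V/def2-TZVP//B3LYP-D3(BJ)/ma-def2-SVP (with p functions on hydrogen) in a conductor-like polarizable continuum model of water, in enthalpy, above the minimum at the reactant end of the path. The blind forecast of 22.0 kcal/mol for the barrier in enthalpy above the minimum at the reactant end of the path at ωB97M-V/def2-TZVP//B3LYP-D3(BJ)/ma-def2-SVP (with p functions on hydrogen) in a conductor-like polarizable continuum model of water came out 6.2 kcal/mol too high.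

Now the geometry of the breaking bond. The optimised structures have C9-C6 measuring 1.59 Å at the reactant end of the path and C9-C6 measuring 2.27 Å at the transition state. The forecast of 2.15 Å for C9-C6 came out 0.12 Å too short, which counts as a hit.

The last question is the look of the transition state. Charges are IAO charges and bond orders are Wiberg bond orders in the IAO basis, at B3LYP-D3(BJ)/ma-def2-SVP (with p functions on hydrogen). On the breaking bond the saddle structure has a C9-C6 bond order of 0.24 at the transition state, and C9-C6 stands at 72% of its change in bond order. In the leaving fragment it shows an O7-C9 bond order of 1.78 and a C9-O3 bond order of 1.77. Around N8 it shows a C6-N8 bond order of 1.23, an N8-O4 bond order of 1.27 and an N8-O1 bond order of 1.26. The blind forecast that the transition state would be central does not hold: the transition state is late.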